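Let us start with what the board shows: `O=C1CC[N+:5](=[CH2:6])[N-:7]1.CC[C:8](C)=[CH2:3]>>CC[C@:8]1(C)[CH2:6][N:5]2CCC(=O)[N:7]2[CH2:3]1`. The dipole is `O=C1CC[N+:5](=[CH2:6])[N-:7]1`. Its ring has five atoms. N5 carries the formal positive charge and bears the methylene carbon C6, while N7 carries the formal negative charge and stands beside the carbonyl carbon. The alkene in the ethyl member is `CC[C:8](C)=[CH2:3]`: C3 is a methylene end, and C8 carries a methyl group and the ethyl group. In the methoxymethyl member the alkene is `COC[C:8](C)=[CH2:3]`, with the methoxymethyl group in place of the ethyl group. The varied group therefore stands directly on C8, an atom that gains a bond, and its ether oxygen sits one carbon away from C8. In both members C6-C8 forms and N7-C3 forms, while C6-N5 and C8-C3 each drop to a single bond.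

What should this one change do? The forecaster reasoned that the two groups would be of similar size, and that any difference would be electronic. It expected the ether oxygen to pull density out of the double bond through one saturated carbon. The forecaster reasoned that C8 would then bear positive character less well as C6 approaches. The ethyl group was expected to support that charge somewhat better. The forecaster concluded that the ethyl member would have the lower barrier, and it guessed the width of the gap too.

Unless something else is named, an energy here is an electronic energy at ωB97M-V/def2-TZVP on geometries from B3LYP-D3(BJ)/def2-SVP in the gas phase and a barrier is counted from the separated molecules. On the order of the two members, the blind forecast that the ethyl member would have the lower barrier does not hold: the barrier in electronic energy above the separated molecules at ωB97M-V/def2-TZVP//B3LYP-D3(BJ)/def2-SVP in the gas phase for the methoxymethyl member, 13.0 kcal/mol, is lower than that for the ethyl member, 14.5 kcal/mol. The blind forecast of 1.2 kcal/mol for the gap by which the ethyl member would lie below the other, both barriers taken in electronic energy above the separated molecules at ωB97M-V/def2-TZVP//B3LYP-D3(BJ)/def2-SVP in the gas phase, came out 2.7 kcal/mol too large. In the calculation, going from ethyl to methoxymethyl on C8, the barrier in electronic energy above the separated molecules at ωB97M-V/def2-TZVP//B3LYP-D3(BJ)/def2-SVP in the gas phase of the methoxymethyl member lies 1.5 kcal/mol below that of the ethyl member.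

Now we turn to the two transition states. We ask about C6-C8 at the carbon with the varied group, and then about N7-C3 at the methylene end. By bond order is meant the Wiberg bond order in the IAO basis, at B3LYP-D3(BJ)/def2-SVP. We write the comparison for both bonds on the board: the two members are about the same in the mean share of their change in bond order that the two forming bonds have made, the share of its change in bond order that C6-C8 has made, the share of its change in bond order that N7-C3 has made and the synchronicity, all at the transition state. As for the position on the path, the transition state is early in both members.

Where does each step end? With `CC[C@]1(C)CN2CCC(=O)N2C1` and `COC[C@@]1(C)CN2CCC(=O)N2C1` on the board, the calculation has the reaction energy in electronic energy between the separate, relaxed molecules of the two sides at ωB97M-V/def2-TZVP//B3LYP-D3(BJ)/def2-SVP in the gas phase for the ethyl member, -43.6 kcal/mol, is higher than that for the methoxymethyl member, -45.4 kcal/mol. Beside the first pair of barriers goes a second pair, where the barrier in electronic energy above the separated molecules at B3LYP-D3(BJ)/def2-SVP in the gas phase for the ethyl member, 9.7 kcal/mol, is higher than that for the methoxymethyl member, 8.2 kcal/mol.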